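`COC(=O)c1ccc([C:9]#[N+:8][CH-:7][C:2](C)=[CH2:1])cc1`

Question: what does it do to this ring closure when the group on C9 is a trifluoromethyl group in place of a 4-(methoxycarbonyl)phenyl group?

The single change sits on C9: one member carries the 4-(methoxycarbonyl)phenyl group there, the other the trifluoromethyl group, and everything else in the two structures is alike. The first member reacts as drawn in `COC(=O)c1ccc([C:9]#[N+:8][CH-:7][C:2](C)=[CH2:1])cc1>>COC(=O)c1ccc([C:9]2=[N:8][CH:7]=[C:2](C)[CH2:1]2)cc1`, the second as drawn in `C[C:2](=[CH2:1])[CH-:7][N+:8]#[C:9]C(F)(F)F>>C[C:2]1=[CH:7][N:8]=[C:9](C(F)(F)F)[CH2:1]1`. Each product, such as `COC(=O)c1ccc([C:9]2=[N:8][CH:7]=[C:2](C)[CH2:1]2)cc1`, holds a five-membered ring. As drawn, the reactant has a formal positive charge on N8 and a formal negative charge on C7, and the product carries neither. The new bond C9-C1 forms in this step, N8-C9 drops from a triple to a double bond, C2-C1 drops to a single bond, and C7-C2 rises to a double bond. The changed group therefore stands directly on an atom that gains a bond.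

Three questions are open. How high is the barrier with each group on C9? What charge stands on each end of the new bond at the transition state? Where does each member end up?

Read every energy as electronic energy at ωB97M-V/def2-TZVP on geometries from B3LYP-D3(BJ)/def2-SVP in the gas phase unless the sentence names something else, and every barrier as measured from the reactant at its lowest located minimum. For the barrier, going from the 4-(methoxycarbonyl)phenyl member to the trifluoromethyl member raises the barrier in electronic energy above the reactant at its lowest located minimum at ωB97M-V/def2-TZVP//B3LYP-D3(BJ)/def2-SVP in the gas phase by 2.9 kcal/mol, from 10.4 kcal/mol to 13.3 kcal/mol.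

Next come the two transition states. The charges are IAO charges and the bond orders are of Wiberg's kind, in the IAO basis, at B3LYP-D3(BJ)/def2-SVP. Their position along the path can be stated at once: the transition state is early in both members.

Of the two ends of the new bond, the one to ask about is C9, the atom that bears the changed group. What charge stands on it in each member? The charge on C9 at the transition state of the trifluoromethyl member, -0.04 e, is more negative than that at the transition state of the 4-(methoxycarbonyl)phenyl member, 0.03 e. The partner atom in that bond is C1, the methylene end of the reactant. What charge does it carry? The charge on C1 at the transition state of the trifluoromethyl member, -0.30 e, is more positive than that at the transition state of the 4-(methoxycarbonyl)phenyl member, -0.34 e.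

The ring closure ends at the product in both members. How do the two reaction energies compare? The reaction energy in electronic energy between the reactant and the product, each at its lowest located minimum at ωB97M-V/def2-TZVP//B3LYP-D3(BJ)/def2-SVP in the gas phase for the trifluoromethyl member, -49.6 kcal/mol, is higher than that for the 4-(methoxycarbonyl)phenyl member, -51.0 kcal/mol.

A second comparison of the two barriers closes the answer: the barrier in electronic energy above the reactant at its lowest located minimum at B3LYP-D3(BJ)/def2-SVP in the gas phase for the 4-(methoxycarbonyl)phenyl member, 12.6 kcal/mol, is lower than that for the trifluoromethyl member, 15.0 kcal/mol.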